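Read the groups off the drawing first: `C[C:3]#[N+:6][O-:5].C[C:4](F)=[CH2:7]>>C[C:3]1=[N:6][O:5][CH2:7][C@@:4]1(C)F`. On the left stands a nitrile oxide: C3 carries a methyl group and a triple bond to N6, and N6 carries O5 at the end of the chain. Nothing else sits on those three atoms. N6 has a formal plus and O5 a formal minus. The other molecule is an alkene whose two carbons look nothing alike: C4 bears a methyl group and a fluorine, while C7 is a methylene end with only its two hydrogens.

Now pair the ends. The drawing joins C3 to C4 and O5 to C7, so the carbon end of the chain meets the carbon with the methyl group and the fluorine, and the oxygen end meets the methylene end. Two bonds form, C3-C4 and O5-C7, in the same step. The new C3-C4 bond links two carbons that each carry a methyl group. No atom leaves, so the product is a plain adduct of the two molecules.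

The product is a ring of five atoms: C3, N6, O5, C7 and C4 in that order. The one double bond left in the ring lies between C3 and N6, and C3 still holds its methyl group. N6 and O5 are formally neutral there. C7 is now a ring methylene between O5 and C4. C4 has four different neighbours, namely C3, C7, the methyl group and the fluorine, which makes it a stereocentre, and the drawing shows one configuration of it. The carbon-fluorine bond and both methyl groups appear unchanged on both sides.

At the saddle point the reacting atoms form a ring of five atoms: the three of the chain and the two of the alkene.

Energies are electronic, at B3LYP-D3(BJ)/def2-SVP; the barrier is counted from the complex of the two partners; each number in a solvent rests on single points at the gas-phase geometries and is set against the gas phase; 0.5 kcal/mol or less counts as about the same. For this step the calculation finds a barrier of 21.4 kcal/mol in the gas phase. The conductor-like model raises the barrier by 0.3 kcal/mol in acetonitrile and raises it by 0.2 kcal/mol in toluene: both count as about the same as in the gas phase. SMD raises the barrier by 0.2 kcal/mol in acetonitrile and raises it by 0.5 kcal/mol in toluene: both count as about the same as in the gas phase. For each solvent the two continuum models, the conductor-like one and SMD, give barriers within 0.5 kcal/mol of each other. The charges are IAO charges. The labelled atoms are C3, N6 and O5 of the nitrile oxide chain and C4 and C7 of the alkene: C3-C4 and O5-C7 form, C3-N6 drops from a triple to a double bond, and C4-C7 drops to a single bond. Signs aside, the labelled atoms bear 0.29 e less charge at the transition state than at the reactant end of the path. Take 100 steps computed alike whose labelled atoms bear over 0.10 e less charge, signs aside, at the transition state: acetonitrile in the conductor-like model lowers the barrier in 31 of them, leaves it about the same in 36 and raises it in 33; this step is among the 36 with about the same barrier; in SMD acetonitrile leaves this step's barrier about the same.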